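The groups at the reacting atoms can be read straight from the reaction as drawn: `CC[CH:3]=[C:1]=O.FC(F)(F)c1cccc([CH:6]=[O:7])c1>>CC[C@H:3]1[C:1](=O)[O:7][C@H:6]1c1cccc(C(F)(F)F)c1`. The molecule on the left, `CC[CH:3]=[C:1]=O`, is a ketene. Its central carbon, C1, carries double bonds to C3 and to an oxygen atom, and bears no further group. C3, the other carbon of the ketene, bears one hydrogen and an ethyl group, whose methylene end is attached directly to C3. The molecule on the right, `[O:7]=[CH:6]c1cccc(C(F)(F)F)c1`, is an aldehyde. Its carbonyl carbon, C6, bears one hydrogen and a phenyl ring, and O7 is the carbonyl oxygen, bonded to C6 alone. That phenyl ring carries a trifluoromethyl group in the meta position relative to C6. The two substituted reacting carbons are therefore C3, with its ethyl group, and C6, with its aryl group.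

As drawn, from left to right, this step is a [2+2] cycloaddition of a ketene with a carbonyl compound to a beta-lactone.

Four atoms take part directly: C3 and C1 from the ketene, C6 and O7 from the aldehyde. C3-C6 forms, and this new bond joins the ethyl-bearing carbon to the aryl-bearing carbon. C1-O7 forms, and this new bond joins the central carbon of the ketene to the aldehyde oxygen. In the same step, C3-C1 drops to a single bond, and C6-O7 drops to a single bond. Both of these bonds remain in the product, where they are ring bonds.

The product, `CC[C@H:3]1[C:1](=O)[O:7][C@H:6]1c1cccc(C(F)(F)F)c1`, holds a four-membered ring of three carbon atoms and one oxygen atom. Going round this ring from C1, the atoms run O7, C6, C3 and back to C1. C1 keeps its doubly bonded oxygen atom outside the ring and is now the carbonyl carbon of the lactone, flanked by C3 and O7. The ethyl group stays on C3 and the aryl group stays on C6, on neighbouring ring atoms. Each of these two carbons keeps its one hydrogen and is drawn with a defined configuration. The ethyl group, the phenyl ring and the trifluoromethyl group all pass through the step unchanged, and every change of bonding is confined to the four labelled atoms.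

Energies are electronic, at B3LYP-D3(BJ)/def2-SVP in the gas phase, counted from the complex of the two partners; how far a bond has come means the share made of its change in Wiberg bond order between the path's two ends. 25.4 kcal/mol up to the saddle point, -23.9 kcal/mol from end to end of the path. At the saddle point C3-C6 measures 2.40 Å (bond order 0.26) and C1-O7 measures 1.74 Å (bond order 0.47). On the mean the two forming bonds have come 36% of their way at the saddle point; the 342 steps of its class computed alike show a median of 34%, eight of ten between 29% and 41%: this step lies inside that span. Cut in two at their median reaction energy, -30.7 kcal/mol, these steps part so: the more downhill half has its saddle points at a median of 32%, the other half at 36%: 4 points apart, the more downhill half the less far along, but step by step the tie is weak (a correlation of +0.33 between reaction energy and progress; under +0.50): in this class the two halves do not part clearly; this step is of the less downhill half. Three classes, computed alike and ordered by their median reaction energies, each with that median and, behind it, the median of how far the bonds have come at its saddle points: 65 steps of the kind a loss of carbon dioxide from a dioxazolone to an isocyanate (the Lossen type): -46.0 kcal/mol, 45%; this step's own class, 342 steps: -30.7 kcal/mol, 34%; 58 steps of the kind a 1,5-electrocyclisation of a vinyldiazo compound to a 3H-pyrazole: -2.4 kcal/mol, 41%. Within 7 points of the median of this step's class: there lie eight of ten or more of its steps, and so much a next step of the class has to allow for. At the more reliable ωB97M-V/def2-TZVP the median reaction energy for the 1,5-electrocyclisation of a vinyldiazo compound to a 3H-pyrazole would be about -9 kcal/mol in place of -2.4 kcal/mol.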